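Start at the reactant end of the path, with both partners still exactly as drawn and every bond in place. The step on the page is `CCC[C:9]#[N+:5][S-:6].C1C[C:7](=[O:3])C1>>CCC[C:9]1=[N:5][S:6][C:7]2(CCC2)[O:3]1`. As a synthetic chemist I read it atom by atom. One partner, `CCC[C:9]#[N+:5][S-:6]`, is a short chain of three atoms, C9, N5 and S6, with a propyl group on C9. C9 and N5 share a triple bond, N5 carries the positive charge and S6 the negative charge. The other partner, `[O:3]=[C:7]1CCC1`, is a four-membered ring ketone: C7 is the ring carbon of the carbonyl group and O3 is its oxygen. The propyl group and the three methylene carbons of the ring come through the drawing unchanged.

The step drawn here, read from left to right, is a 1,3-dipolar cycloaddition of a nitrile sulfide to a carbonyl group.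

Now the bookkeeping on the right side, `CCC[C:9]1=[N:5][S:6][C:7]2(CCC2)[O:3]1`. Two bonds form: C9-O3 and S6-C7. O3-C7 drops to a single bond. The drawing takes C9-N5 from a triple bond to a double bond, and the charges on N5 and S6 are gone. The product carries a five-membered ring, and that ring shares one carbon with the four-membered ring. Walking round the new ring from C9 gives N5, S6, C7, O3 and back to C9.

Now to the calculation: the level is B3LYP-D3(BJ)/def2-SVP in the gas phase, the energies are given in electronic energy and a barrier is counted from the complex of the two partners, unless something else is named. The bond orders are of Wiberg's kind, in the IAO basis and the charges are IAO charges. The path runs in one stage.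

The bonds to watch on the climb are C9-O3 and S6-C7: at 24% of the stretch of the path in which the bonds change, the electronic energy at B3LYP-D3(BJ)/def2-SVP in the gas phase is 10.7 kcal/mol above the complex of the two partners, with C9-O3 at 2.23 Å (bond order 0.09), S6-C7 at 2.73 Å (0.17).

Where does the transition state lie? The transition state is reached at 49% of the stretch of the path in which the bonds change.

How high is the barrier there? The calculation gives a 15.3 kcal/mol barrier above the complex of the two partners, in electronic energy at B3LYP-D3(BJ)/def2-SVP in the gas phase. Next to that figure stands a 15.7 kcal/mol barrier above the complex of the two partners, in electronic energy at ωB97M-V/def2-TZVP//B3LYP-D3(BJ)/def2-SVP in the gas phase.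

How far have the two new bonds come by then? Early or late is judged here by the bond orders: on average the two forming bonds have come 36% of their way at the transition state (early under 40%, late over 60%), which makes it early; the place on the way, in per cent of the stretch, is a second measure.

Now read C9-O3 and S6-C7 again: at 50% of the stretch of the path in which the bonds change, the electronic energy at B3LYP-D3(BJ)/def2-SVP in the gas phase is 15.2 kcal/mol above the complex of the two partners, with C9-O3 at 1.92 Å (bond order 0.34), S6-C7 at 2.51 Å (0.40).

The point at 50% of that stretch is not the path's end: its energy stands 34.4 kcal/mol above the minimum at the product end of the path. The whole step comes with a reaction energy that comes to -19.2 kcal/mol between the minima at the two ends of the path, in electronic energy at B3LYP-D3(BJ)/def2-SVP in the gas phase. With the geometries unchanged, a better level, ωB97M-V/def2-TZVP, gives this step a reaction energy of -27.6 kcal/mol.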